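Let us put one molecule on the board, `COC(=O)[CH2:2][C:7](C)([CH3:5])[N+:6](=[O:3])[O-:4]`, and look at what it can lose. C7 carries the nitro group and two methyl groups, and its fourth neighbour is C2, the methylene carbon beside the ester group. Two paths leave this one structure, and both end with the same small molecule, `[O:3]=[N:6][OH:4]`. What differs is the hydrogen that O4 of the nitro group picks up, and with it the carbon that gives that hydrogen away.

We draw the methyl hydrogen path first: `COC(=O)C[C:7](C)([CH3:5])[N+:6](=[O:3])[O-:4]>>COC(=O)C[C:7](C)=[CH2:5].[N:6](=[O:3])[OH:4]`. Here O4 takes H5 from the methyl carbon C5. H5-O4 forms, H5-C5 breaks, C7-N6 breaks, and C5-C7 rises to a double bond, which gives `C=C(C)CC(=O)OC`.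

Now we draw the methylene hydrogen path: `COC(=O)[CH2:2][C:7](C)(C)[N+:6](=[O:3])[O-:4]>>COC(=O)[CH:2]=[C:7](C)C.[N:6](=[O:3])[OH:4]`. The same oxygen takes H2 from C2. H2-O4 forms, H2-C2 breaks, C7-N6 breaks, and C2-C7 rises to a double bond, which gives `COC(=O)C=C(C)C`.

Each path, then, has one bond forming and two breaking in the same step, and the carbon-nitrogen bond is common to both. That leaves us three questions for the board. How far has each bond gone at its saddle point? How high is each barrier from the shared starting structure? And in what do the two transition states differ?

When we speak of progress along a bond, the bond orders are of Wiberg's kind, in the IAO basis, at B3LYP-D3(BJ)/def2-SVP.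

We take the methyl hydrogen path and look at its saddle point, which has H5-O4 at 1.27 Å and H5-C5 at 1.37 Å and C7-N6 at 2.29 Å at the transition state of the methyl hydrogen path. For the same structure, on average the three forming and breaking bonds stand at 63% of their change in bond order.

We turn to the methylene hydrogen path, where the optimised structure has H2-O4 at 1.22 Å and H2-C2 at 1.43 Å and C7-N6 at 2.12 Å at the transition state of the methylene hydrogen path. For this structure, on average the three forming and breaking bonds stand at 62% of their change in bond order.

Next we need energies, and a shared zero for them: unless something else is named, barriers are counted from the reactant at its lowest located minimum and given in electronic energy, in the gas phase, at ωB97M-V/def2-TZVP//B3LYP-D3(BJ)/def2-SVP. The calculation has it that going from the methylene hydrogen path to the methyl hydrogen path raises the barrier in electronic energy above the reactant at its lowest located minimum at ωB97M-V/def2-TZVP//B3LYP-D3(BJ)/def2-SVP in the gas phase by 4.2 kcal/mol, from 41.9 kcal/mol to 46.1 kcal/mol. With both barriers on the board, the methylene hydrogen path is favoured over the methyl hydrogen path, of the paths computed. A second pair of numbers stands beside these: the barrier in electronic energy above the reactant at its lowest located minimum at B3LYP-D3(BJ)/def2-SVP in the gas phase on the methyl hydrogen path, 43.6 kcal/mol, is higher than that on the methylene hydrogen path, 38.4 kcal/mol.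

And the separated products on each side? Here the computed values say that the reaction energy in electronic energy between the separate, relaxed molecules of the two sides at ωB97M-V/def2-TZVP//B3LYP-D3(BJ)/def2-SVP in the gas phase on the methyl hydrogen path, 23.1 kcal/mol, is higher than that on the methylene hydrogen path, 19.3 kcal/mol.

Now we set the two saddle points side by side, one question at a time. Where do they stand along their paths? In the calculation, the transition state is late in both paths. How evenly do the three bonds share the work? On that count, the synchronicity at the transition state of the methylene hydrogen path, 0.97, is larger than that at the transition state of the methyl hydrogen path, 0.89. What do the two bonds that break look like within the methylene hydrogen saddle point? We find that at the transition state of the methylene hydrogen path, C7-N6 and H2-C2 are about equally far along. Last on our list is the bond to nitrogen, common to both drawings, and for it C7-N6 at the transition state of the methylene hydrogen path, 2.12 Å, is shorter than that bond at the transition state of the methyl hydrogen path, 2.29 Å.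

Does the barrier go along with the C7-N6 distance at the transition state?

In this pair the lower barrier in electronic energy above the reactant at its lowest located minimum at ωB97M-V/def2-TZVP//B3LYP-D3(BJ)/def2-SVP in the gas phase goes with the shorter C7-N6 distance at the transition state.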